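`[H]/N=[C:9](C)\[C:8]([OH:2])=[C:5](/O)C=C`

Working outward from the reacting atoms, C9 is an imine carbon with a methyl group and a double bond to a nitrogen that carries one hydrogen, C8 next to it bears the hydroxyl oxygen O2, and C5, joined to C8 by a carbon-carbon double bond, bears a second hydroxyl group and a vinyl group. The step as drawn is `[H]/N=[C:9](C)\[C:8]([OH:2])=[C:5](/O)C=C>>[H]/N=[C:9](/C)[C:5](O)(C=C)/[C-:8]=[O+:2]\[H]`. Sorted by what happens to the bonds, this step stands with steps that start from one molecule, from a public data set, recomputed alike, in which likewise a carbon-carbon bond forms, a carbon-carbon bond breaks, a carbon-oxygen single bond becomes a double bond and a carbon-carbon double bond becomes a single bond. The sorting looks at the changing bonds and at which of them share an atom, at nothing beyond in the molecule; the members hold up to 10 non-hydrogen atoms. The two hydroxyl-bearing carbons make the reactant a neutral open-chain enediol. The imine carbon C9 changes its carbon partner: the C8-C9 bond breaks and the C5-C9 bond forms, so the imine group passes across to the neighbouring carbon. The C8-C5 bond drops to a single bond, and the C8-O2 bond rises to a double bond. At the saddle point C5, C8 and C9 form a three-membered ring, and O2 lies outside it. In the product C5 is a saturated carbon with four different groups on it: hydroxyl, vinyl, the imine carbon and C8. C8 bears only C5 and O2 and has a formal negative charge, while O2 bears a hydrogen and a formal positive charge. The geometries come from B3LYP-D3(BJ)/def2-SVP; the barriers, electronic energies in the gas phase, count from the minimum at the reactant end of the path. From B3LYP-D3(BJ)/def2-SVP to ωB97M-V/def2-TZVP this step's barrier goes from 73.3 kcal/mol to 68.7 kcal/mol: by -4.6 kcal/mol. That move has a median of -2.7 kcal/mol in its class (73 steps computed alike) and runs from -4.4 kcal/mol to -0.3 kcal/mol in eight of ten: this step lies under the lower end of that span. An estimate for a next step of the class computed alike: its barrier at B3LYP-D3(BJ)/def2-SVP and the class's median on top, 2.4 kcal/mol either way, for the barrier at ωB97M-V/def2-TZVP; eight of ten or more of the counted steps bear that out. Taken as it is, this step's barrier at B3LYP-D3(BJ)/def2-SVP misses the one at ωB97M-V/def2-TZVP by 4.6 kcal/mol; with the median added it reads 70.6 kcal/mol and misses by 1.9 kcal/mol: within the allowance; the allowance is the longer of the span's two sides from the median, so a step beyond the end nearer the median can still lie within the allowance. This step is one of the 73 steps counted.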